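`O=[N+]([O-])/[CH:4]=[CH:9]/[CH:2]=[CH2:7].O=[N+]([O-])[C:6]#[C:1]C(F)(F)F>>O=[N+]([O-])[C@@H:4]1[CH:9]=[CH:2][CH2:7][C:1](C(F)(F)F)=[C:6]1[N+](=O)[O-]`

`CC/[CH:4]=[CH:9]/[CH:2]=[CH2:7].O=[N+]([O-])[C:6]#[C:1]C(F)(F)F>>CC[C@@H:4]1[CH:9]=[CH:2][CH2:7][C:1](C(F)(F)F)=[C:6]1[N+](=O)[O-]`

One class holds both reactions shown: taken from left to right as drawn, either one is a Diels-Alder reaction with an alkyne as the dienophile.

Both reactions share one molecule on the left-hand side: the alkyne with the triple bond C1-C6, a trifluoromethyl group on C1 and a nitro group on C6. The second molecule on the left-hand side has, in both reactions, a chain of four carbons in the sequence C7, C2, C9, C4, with the double bonds C7-C2 and C9-C4 joined through the single bond C2-C9; C7 is a methylene end. On the right-hand side of each reaction stands one molecule, with a ring of six carbons in the sequence C4, C9, C2, C7, C1, C6. C7-C1 and C4-C6 are new bonds, and they close this ring. C7-C2 drops to a single bond, and so does C9-C4. C2-C9 rises to a double bond. C1-C6 drops to a double bond. No bond breaks. The one group that is changed stands on C4: the nitro member has a nitro group there, attached through its nitrogen, and the ethyl member an ethyl group. On the left-hand side this group sits directly on an atom whose bonds change, the chain end opposite C7. On the right-hand side it sits on the same atom, now a ring carbon with one hydrogen, next to C6 and its nitro group. The nitro member's product thus carries nitro groups on the neighbouring ring atoms C4 and C6.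

Lower means further towards the negative; at 1.0 kcal/mol or less apart, two reaction energies are too close to call; reactants and products keep the structures optimised at B3LYP-D3(BJ)/def2-SVP, at whichever level their energy is computed; for both members the reaction energy is taken between the separate, relaxed molecules of the two sides, right-hand side less left-hand side; what is compared throughout is the electronic reaction energy in the gas phase. The reaction energies at B3LYP-D3(BJ)/def2-SVP are -82.0 kcal/mol (the nitro member) and -87.0 kcal/mol (the ethyl member): a difference of 5.0 kcal/mol, and the ethyl member lies lower. At ωB97M-V/def2-TZVP the reaction energy of the nitro member is -81.6 kcal/mol and that of the ethyl member -86.9 kcal/mol; the difference comes to 5.3 kcal/mol, and the lower value belongs to the ethyl member. Run the ethyl member's reaction forwards and the nitro member's backwards, on paper: the energy of that exchange is the ethyl member's reaction energy less the nitro member's. The nitro member's reaction energy shifts by +0.4 kcal/mol between B3LYP-D3(BJ)/def2-SVP and ωB97M-V/def2-TZVP; the ethyl member's shifts by +0.1 kcal/mol; that takes the difference from -5.0 kcal/mol to -5.3 kcal/mol: a change of 0.3 kcal/mol. From 157 reactions of this class 112 pairs were formed and counted: this change of level shifts a reaction energy by 2.5 kcal/mol and the difference within a pair by 0.5 kcal/mol, median sizes; in eight pairs out of ten the difference changes by at most 1.4 kcal/mol; ranking is possible at B3LYP-D3(BJ)/def2-SVP for 92 pairs: at ωB97M-V/def2-TZVP the ranking comes out the same in 81, opposite in none, too close to call in 11; this pair is one of the pairs counted for the class. In the case of one more pair from this class, estimate the difference at ωB97M-V/def2-TZVP by the one at B3LYP-D3(BJ)/def2-SVP; eight times out of ten the two lie within 1.4 kcal/mol; of the 92 ranked pairs the ranking survives in 81; one reaction energy alone shifts by 2.5 kcal/mol in the median, at least double the 0.5 kcal/mol of a difference; the counts compare one setting with the other and give no verdict on either level. In this pair the difference changes by 0.3 kcal/mol, within the rule's 1.4 kcal/mol; the ranking is the same both times: the ethyl member lies lower at B3LYP-D3(BJ)/def2-SVP and at ωB97M-V/def2-TZVP.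

How often such an estimate holds was counted on some computed cases of the class; for further cases it may hold less often.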